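How far along its path does the saddle point lie in `C[C@H:9]1[C:5](=O)[CH:4]=[C:7]1Cl>>C/[CH:9]=[C:7](\Cl)[CH:4]=[C:5]=O`, and how does that stand among steps of its class?

Begin with the bonds that have to be made and broken. C5-C9 breaks, and that is the one link between atoms that disappears. C5-C4 rises to a double bond. C7-C9 rises to a double bond. C4-C7 drops to a single bond. As drawn, from left to right, this step is an electrocyclic ring opening of a cyclobutenone to a vinylketene.

Let us walk slowly round the reactant, `C[C@H:9]1[C:5](=O)[CH:4]=[C:7]1Cl`. It holds a four-membered ring, and every member of that ring is a carbon atom. Those atoms are C9, C5, C4 and C7, in that order round the ring, and C7 is bonded back to C9. C5 is the carbonyl carbon: it bears the oxygen and stands between C9 and C4. C4 bears one hydrogen and is joined to C7 by the ring's double bond. C7 bears the chlorine. C9 bears the methyl group and one hydrogen, and it is the one stereocentre in the drawing.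

Now read the product, `C/C=C(\Cl)C=C=O`, from its methyl end, with the labels in view: `C/[CH:9]=[C:7](\Cl)[CH:4]=[C:5]=O`. The ring is gone and the atoms stand in an open chain. The methyl group is still on C9, and C9 still has its hydrogen, but it is now a carbon of a double bond, joined to C7, and the stereocentre is gone. C7 still bears the chlorine and has a single bond to C4. C4 still bears its hydrogen and has a double bond to C5. C5 has two double bonds, one to C4 and one to the oxygen. The atoms C5 and C9, once neighbours, now stand at the two ends of the run C9, C7, C4, C5. Every group stays on the carbon that held it, so the whole change lies in the bonds among these four carbons. The step therefore carries a methyl group and a hydrogen on C9, a chlorine on C7, a hydrogen on C4 and the oxygen on C5, at both ends of the reaction.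

Counted from the minimum at the reactant end of the path, the energies are electronic, at B3LYP-D3(BJ)/def2-SVP in the gas phase; how far a bond has come is measured by the share made of its change in Wiberg bond order from end to end of the path. This step's barrier is 22.8 kcal/mol and its reaction energy -2.2 kcal/mol. The saddle point has C5-C9 at 2.10 Å (bond order 0.42). 56%: so far the breaking bond has come at the saddle point; over 632 steps of the class, computed alike, the median is 59%, and the middle eight tenths run from 56% to 63%: this step lies at the lower edge of that span, within a point of its end. These steps split at their median reaction energy, -1.5 kcal/mol: the half with the lower reaction energies has its saddle points at a median of 58%, the other half at 60%: in this class the bonds have come less far at the saddle points of the steps with the lower reaction energies; this step is of the half with the lower reaction energies. Over 87 classes computed alike the classes' saddle points lie at a median of 27% in the most downhill third of the classes, by their median reaction energies (-107.9 kcal/mol to -31.5 kcal/mol), of 39% in the middle third and of 51% in the third at the uphill end (-9.5 kcal/mol to +39.7 kcal/mol); this step's class, at -1.5 kcal/mol, stands in the last third; for related steps textbooks know this direction, the more downhill the earlier the saddle point, as the Hammond postulate. A next step of this step's class has 4 points to allow for around the class's median: eight of ten or more of its steps keep within that; less far the lower that next step's reaction energy.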